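The forecaster could see the two structures, the bonds that change, the level and the medium. It could see no number from the calculation: no energy, no length, no bond order. Drawn with labels on the reacting atoms, the reaction is `[CH3:1][OH:6].Fc1c(F)c(F)c(C[CH:3]=[O:7])c(F)c1F>>[CH2:1]=[O:6].Fc1c(F)c(F)c(C[CH2:3][OH:7])c(F)c1F`.

The step drawn here, read from left to right, is an uncatalysed transfer of two hydrogens from an alcohol to a carbonyl group.

Partner A is `[CH3:1][OH:6]`, which bears C1, O6, H6 and H1, and partner B is `[O:7]=[CH:3]Cc1c(F)c(F)c(F)c(F)c1F`, which bears C3 and O7.

What do the drawings alone settle? In partner A, C1 carries O6 and H1, and O6 carries H6. In partner B, C3 is double-bonded to O7 and joined to a methylene group, and that methylene group stands on a benzene ring with five fluorines. H1 travels from C1 to C3, and H6 travels from O6 to O7. H1-C1 and O6-H6 break, while H1-C3 and H6-O7 form. C1-O6 rises to a double bond and C3-O7 drops to a single bond. C1 ends as the carbon of a carbonyl group, and C3 ends as a carbon bearing a hydroxyl group.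

How hard should this be? The forecaster pictured C1, O6, H6, O7, C3 and H1 in one cyclic transition state. The forecaster reasoned that a transfer with no metal or acid to organise it would be demanding. It argued that H1-C1 would have to break and that H1 would migrate between the two carbons as a hydride-like hydrogen. The forecaster thought that the fluorinated ring would make C3 a somewhat better hydride acceptor and O7 a slightly weaker proton acceptor. It judged that the gain at C3 would count for more and that this would trim the barrier a little.

Where should the transition state stand, and how long should its bonds be? The forecaster judged the whole step to be close to thermoneutral and slightly uphill. It concluded that the transition state should be central, with neither bond change far advanced. The forecaster expected H6-O7 to be fairly short at that point, and it expected H1-C1 to be moderately stretched beyond its normal length. From these lengths the forecaster inferred one figure for the barrier.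

How high is the barrier, then? Here the level is ωB97M-V/def2-TZVP//B3LYP-D3(BJ)/def2-SVP in the gas phase, energies are told in electronic energy and a barrier is measured from the separated molecules, save where something else is named. The calculation gives a barrier that comes to 29.9 kcal/mol above the separated molecules, in electronic energy at ωB97M-V/def2-TZVP//B3LYP-D3(BJ)/def2-SVP in the gas phase. The blind forecast of 35.0 kcal/mol for the barrier in electronic energy above the separated molecules at ωB97M-V/def2-TZVP//B3LYP-D3(BJ)/def2-SVP in the gas phase came out 5.1 kcal/mol too high. The full step, from one side to the other, comes with a reaction energy of 3.7 kcal/mol between the separate, relaxed molecules of the two sides, in electronic energy at ωB97M-V/def2-TZVP//B3LYP-D3(BJ)/def2-SVP in the gas phase.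

What do the two travelling hydrogens do at the saddle point? On the oxygen side, the bond that opens starts with O6-H6 measuring 0.97 Å at the reactant end of the path and reaches O6-H6 measuring 1.19 Å at the transition state. The bond that closes ends with H6-O7 measuring 0.97 Å at the product end of the path and stands in the optimised structure with H6-O7 measuring 1.19 Å at the transition state. The forecast of 1.20 Å for H6-O7 came out 0.01 Å too long, which counts as a hit.

On the carbon side, the bond that closes ends with H1-C3 measuring 1.11 Å at the product end of the path and stands with H1-C3 measuring 1.34 Å at the transition state. The bond that opens starts with H1-C1 measuring 1.11 Å at the reactant end of the path and reaches H1-C1 measuring 1.36 Å at the transition state. The forecast of 1.38 Å for H1-C1 came out 0.02 Å too long, which counts as a hit.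

Which way does charge run between the partners? For the frontier orbitals, the gap from the HOMO of partner B to the LUMO of partner A at B3LYP-D3(BJ)/def2-SVP, 8.7 eV, is larger than the gap from the HOMO of partner A to the LUMO of partner B at B3LYP-D3(BJ)/def2-SVP, 6.1 eV. By bond order is meant the Wiberg bond order in the IAO basis, by charge the IAO charge, at B3LYP-D3(BJ)/def2-SVP. Partner A has given up 0.21 e of charge at the transition state, and partner B has taken up 0.21 e of charge at the transition state. The carbon of partner A shows C1 with a charge of -0.16 e at the reactant end of the path beside C1 with a charge of 0.01 e at the transition state. The carbon of partner B shows C3 with a charge of 0.29 e at the reactant end of the path beside C3 with a charge of 0.14 e at the transition state.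

How far have the bonds come at the saddle point? The two carbon-oxygen bonds stand with a C1-O6 bond order of 1.35 and a C3-O7 bond order of 1.32. For the bonds around the hydrogens, the bond order of H1-C3 at the transition state, 0.47, and that of H6-O7, 0.44, are about the same, and the bond order of H1-C1 at the transition state, 0.46, and that of O6-H6, 0.43, are about the same. Along the path the bonds change in one stage. The four forming and breaking bonds have made 51% of their change in bond order on average at the transition state, with a synchronicity of 0.99 at the transition state. H1-C3, H6-O7, H1-C1 and O6-H6 are about equally far along at the transition state. The blind forecast that the transition state would be central holds: this is a central transition state.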